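The bonds to be made and broken stand in the labelled reaction `CC[S@:4](=O)[O:8][CH2:2][C:9]#[C:5]c1c(F)c(F)c(F)c(F)c1F>>CC[S@:4](=O)(=[O:8])[C:5](c1c(F)c(F)c(F)c(F)c1F)=[C:9]=[CH2:2]`: C5-S4 forms and C2-O8 breaks. The step drawn here, read from left to right, is a [2,3] rearrangement of a propargyl sulfinate to an allenyl sulfone. In the reactant `CC[S@:4](=O)[O:8][CH2:2][C:9]#[C:5]c1c(F)c(F)c(F)c(F)c1F`, S4 carries an ethyl group, a terminal oxo oxygen and O8, and O8 is joined by a single bond to the methylene carbon C2. C2 is bonded to the alkyne carbon C9, and C9 is joined by a triple bond to C5. The alkyne carbon C5 bears a pentafluorophenyl group, in which the ring carbon bonded to C5 carries no fluorine and each of the remaining five ring carbons carries one. S4 and C5 share no bond in the reactant; the path between them runs through O8, C2 and C9. The product `[CH2:2]=[C:9]=[C:5](c1c(F)c(F)c(F)c(F)c1F)[S:4](=O)(=[O:8])CC` is an allene. Its carbon C5 bears the pentafluorophenyl group and S4, its carbon C9 carries no substituent, and its carbon C2 is a methylene end. S4 has four neighbours in the product: the ethyl group, the oxo oxygen, O8 and C5. O8-S4 rises to a double bond, and C9-C2 rises to a double bond. C5-C9 is drawn triple in the reactant and double in the product. At the saddle point the reacting atoms S4, O8, C2, C9 and C5 form a ring of five atoms. As its zero a barrier has the reactant at its lowest located minimum; every structure stays as optimised in the gas phase; a solvent model changes the energy alone; all barriers rest on electronic energies from B3LYP-D3(BJ)/def2-SVP. For this step a barrier of 35.1 kcal/mol in the gas phase stands beside one of 32.5 kcal/mol in a conductor-like polarizable continuum model of acetonitrile, and the shift is -2.6 kcal/mol. In the class as counted, 79 steps, the median shift of the barrier is -1.9 kcal/mol; eight of ten lie between -3.1 kcal/mol and -1.3 kcal/mol; this step, itself counted, lies within that span. With a further step of the class in view, the barrier in the conductor-like model of acetonitrile is estimated as the one in the gas phase less 1.9 kcal/mol, plus or minus 1.2 kcal/mol (so far does the span reach from its median); the margin speaks of the shift alone and leaves open whether the continuum model is right; at 1.2 kcal/mol the margin is over half of the median's 1.9 kcal/mol: the rule says which way the barrier shifts rather than how far. Worked through for this step, 35.1 kcal/mol less 1.9 kcal/mol equals 33.2 kcal/mol; the barrier computed in the conductor-like model of acetonitrile is 32.5 kcal/mol; the two lie 0.7 kcal/mol apart, inside the margin; had nothing been taken off, 2.6 kcal/mol would lie between the two. The def2-SVP basis is too small for the bonds of oxidised sulfur. This step's gas-phase barrier is better taken from ωB97M-V/def2-TZVP, which on the same geometries gives 27.3 kcal/mol.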